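The reactant side holds two molecules, an imidic acid whose carbon-nitrogen double bond carries a hydroxyl group and an allyl chain, and water: `[H]/[N:9]=[C:7](\O)[CH2:4][CH:8]=C.[OH2:5]>>C=[CH:8][C:7](O)([NH2:9])[CH2:4][OH:5]`. As drawn, C7-C8, C4-O5 and N9-H5 form, while C4-C8 and O5-H5 break. In the calculation the reactant end of the path is one complex in which the two partners lie side by side.

The IAO charges on the named atoms, at B3LYP-D3(BJ)/def2-SVP, in e, each at the reactant end of the path, at the transition state and at the product end: C8 -0.11, -0.14, -0.15; C4 -0.27, -0.08, -0.03; O5 -0.71, -0.63, -0.53; H5 0.33, 0.32, 0.24; N9 -0.49, -0.69, -0.55; C7 0.38, 0.32, 0.29.

N9 is the imine nitrogen, doubly bonded to the carbon that bears the hydroxyl group, and of the three places it is at the transition state that N9 is most negative: by 0.20 e against the reactant end of the path, by 0.14 e against the product end. C4 is the methylene carbon between the imidic carbon and the vinyl group, and on the way to the transition state C4 has become more positive by 0.19 e: the largest such shift among the named atoms. Between water and the imidic acid, neither partner's net charge reaches 0.05 e at the transition state.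

The Wiberg bond orders (IAO basis, at B3LYP-D3(BJ)/def2-SVP) of the bonds that change, again at the reactant end of the path, the transition state and the product end: C7-C8 0.01, 0.71, 0.98; C4-O5 0.02, 0.26, 0.99; N9-H5 0.10, 0.22, 0.91; C4-C8 1.01, 0.34, 0.01; O5-H5 0.79, 0.66, 0.01; C7-N9 1.82, 1.26, 1.04.

C7-C8 joins the imidic carbon to the inner vinyl carbon, N9-H5 joins the nitrogen to a hydrogen of water, and both lie in the ring of six reacting atoms. The computed orders show that at the transition state C7-C8, which forms, has gone through 72% of its change in bond order, the most among the bonds that form or break, and N9-H5, which forms, through 14%, the least.

Reactant end of the path, transition state, product end: in that order, the sum of the Wiberg orders of the changing bonds that end at one atom: N9 (N9-H5 and C7-N9): 1.92, 1.48, 1.95, the transition state's the lowest of the three; C4 (C4-O5 and C4-C8): 1.03, 0.60, 1.00, the transition state's the lowest of the three.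

Lowest at the transition state, by 0.10 or more against both ends, in 95, neither lowest nor highest by that much in 5, highest in 0: that is how the sum of the orders of an atom's changing bonds stands in every 100 named atoms, in the steps computed for this set as this one was, that have two or more such bonds and are more negative at the transition state than at either end of the path; N9 is among the 95 with the lowest sum at the transition state.

For the passage of the vinyl group from the methylene carbon to the imidic carbon, with water adding across, the calculation gives a barrier in electronic energy above the separated molecules at ωB97M-V/def2-TZVP//B3LYP-D3(BJ)/def2-SVP in the gas phase that comes to 81.7 kcal/mol.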